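Begin at the reactant end of the path, with the two molecules on the page. The nitrile oxide `CC(=O)C#[N+][O-]` has an acetyl group on its carbon, and the other partner, `O=Cc1cccs1`, is an aldehyde whose carbonyl carbon sits on a thiophene ring. With the reacting atoms labelled, the whole change is written `CC(=O)[C:9]#[N+:3][O-:4].c1csc([CH:7]=[O:6])c1>>CC(=O)[C:9]1=[N:3][O:4][C@@H:7](c2cccs2)[O:6]1`.

As drawn, from left to right, this step is a 1,3-dipolar cycloaddition of a nitrile oxide to a carbonyl group.

Take the nitrile oxide first. C9 carries the acetyl group and is joined to N3 by a triple bond. N3 has the formal plus charge, and O4, bonded to N3, has the formal minus charge. In the aldehyde, C7 carries the thiophene ring and one hydrogen, and O6 is joined to C7 by a double bond. At this end of the path, the drawing shows no bond between the two molecules.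

Now the drawn product. Two bonds form: C9-O6 and O4-C7. The nitrile oxide brings its two ends, C9 and O4, and the aldehyde brings C7 and O6. O6-C7 drops to a single bond. C9-N3 is a triple bond on the left of the arrow and a double bond on the right. The product has a five-membered ring of C9, N3, O4, C7 and O6. In that ring C7 carries both O4 and O6, along with its hydrogen and the thiophene ring. As drawn, the acetyl group and the thiophene ring come through the step unchanged: no bond inside either is made or broken.

That is the drawing; now the path itself. Here the level is B3LYP-D3(BJ)/def2-SVP in the gas phase, energies are told in electronic energy and a barrier is measured from the complex of the two partners, save where something else is named. The charges are IAO charges and the bond orders are of Wiberg's kind, in the IAO basis.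

Look at C9, the carbon that has to pick up O6, and at C7, the carbon that has to pick up O4. The point at 26% of the stretch of the path in which the bonds change has an electronic energy at B3LYP-D3(BJ)/def2-SVP in the gas phase of 15.7 kcal/mol above the complex of the two partners, with 2.04 Å for C9-O6 (bond order 0.20), 2.37 Å for O4-C7 (0.15).

How high is the climb to the transition state? The calculation gives a barrier that comes to 17.8 kcal/mol in electronic energy above the complex of the two partners at B3LYP-D3(BJ)/def2-SVP in the gas phase. Right beside it stands a barrier that comes to 19.5 kcal/mol in electronic energy above the complex of the two partners at ωB97M-V/def2-TZVP//B3LYP-D3(BJ)/def2-SVP in the gas phase.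

Where does the transition state lie on the stretch? 39% of the stretch of the path in which the bonds change lies before the transition state. The two forming bonds have made 31% of their change in bond order at the transition state, on average: by that measure (under 40% early, over 60% late) it is early; where it lies on the way, in per cent of the stretch, is another measure. At the transition state the reacting atoms form a ring of five atoms. The path has a single stage.

Over the top, the bonds to watch are still C9-O6 and O4-C7. The point at 50% of the stretch of the path in which the bonds change has an electronic energy at B3LYP-D3(BJ)/def2-SVP in the gas phase of 15.7 kcal/mol above the complex of the two partners, with 1.72 Å for C9-O6 (bond order 0.57), 2.17 Å for O4-C7 (0.34). From the point at 50% of that stretch the energy has 31.0 kcal/mol yet to fall to the minimum at the product end of the path. The step has a reaction energy of -15.3 kcal/mol in electronic energy between the minima at the two ends of the path at B3LYP-D3(BJ)/def2-SVP in the gas phase. B3LYP-D3(BJ)/def2-SVP puts this step's reaction energy too high: on the same geometries ωB97M-V/def2-TZVP gives -26.3 kcal/mol.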